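Which groups sit on the reacting atoms? In `CC(C)CN=[C:3]=[N:7]C` the carbon C3 stands between two nitrogens and is double-bonded to each; N7 carries a methyl group, and the other nitrogen carries an isobutyl group. In `[O:4]=[CH:1][OH:5]` the carbon C1 carries one hydrogen, O4 as its double-bonded oxygen and O5 as its hydroxyl oxygen, and H5 sits on O5.

What does the drawing make of these two molecules? The reaction as drawn is `CC(C)CN=[C:3]=[N:7]C.[O:4]=[CH:1][OH:5]>>CC(C)C/N=[C:3](/[NH:7]C)[O:4][CH:1]=[O:5]`.

The step drawn here, read from left to right, is an addition of a carboxylic acid to a carbodiimide over a ring of six, giving the O-acylisourea.

Which bonds change? O4 bonds to C3, and C3-O4 forms. H5 passes from O5 to N7: O5-H5 breaks, and N7-H5 is the new bond. N7-C3 drops to a single bond. O4-C1 drops to a single bond, and C1-O5 rises to a double bond.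

What stands at these atoms in the product? C3 is bonded singly to O4 and N7 and doubly to the nitrogen with the isobutyl group. N7 bears the former H5 and the methyl group. O4 bridges C3 and C1, and C1 is a formyl carbon with O5 as its double-bonded oxygen.

The barriers told here are electronic energies, all at B3LYP-D3(BJ)/def2-SVP; the zero of every barrier is the separated molecules; no structure was relaxed in a solvent model: each such model acts on the gas-phase geometries as they are.

In a conductor-like polarizable continuum model of acetonitrile this step's barrier is 2.1 kcal/mol; in the SMD (solvation model based on density) continuum model of acetonitrile it is 3.1 kcal/mol, and the shift is +1.0 kcal/mol.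

Among the steps counted for the class, 69 in all, this change of model moves the barrier by +0.8 kcal/mol in the median; +0.5 kcal/mol to +1.2 kcal/mol covers eight of ten steps; this step, itself not counted, lies within that span.

If a further step of this class is in question, the barrier in the SMD model of acetonitrile is estimated as the one in the conductor-like model of acetonitrile plus 0.8 kcal/mol, in most cases within 0.4 kcal/mol, the farthest that the span runs from its median; such a margin leaves each model's own error aside.

Carried out on this step, the rule gives 2.1 kcal/mol plus 0.8 kcal/mol, that is 2.9 kcal/mol; computed in the SMD model of acetonitrile, the barrier is 3.1 kcal/mol, so that 0.2 kcal/mol lies between the two, inside the margin; with nothing added the gap would be 1.0 kcal/mol.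

How often such an estimate holds was counted on some computed cases of the class; for further cases it may hold less often.

For steps of this kind the more reliable ωB97M-V/def2-TZVP puts the gas-phase barrier about 6 kcal/mol higher than B3LYP-D3(BJ)/def2-SVP does.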